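Which bonds are broken, which gain order, and what sits at the atoms that carry them in `COc1ccccc1[C@@H:4]1[CH2:8][C:6](=O)[O:7]1>>COc1ccccc1[CH:4]=[CH2:8].O=[C:6]=[O:7]`? As drawn, from left to right, this step is a loss of carbon dioxide from a beta-lactone ([2+2] cycloreversion to an alkene). The bonds to break are C8-C6 and C4-O7. C8-C4 rises to a double bond, and O7-C6 rises to a double bond; these two pairs of atoms are bonded on both sides of the arrow, and the step joins no pair of atoms that was unbonded in the reactant. The reactant is one molecule, a four-membered lactone ring whose members run C4, C8, C6, O7 and back to C4. C6 is the carbonyl carbon of that ring: it bears a doubly bonded oxygen outside the ring, which has no label, as well as ring oxygen O7 and C8. C8 is a methylene carbon between C4 and C6, with two hydrogens and no substituent. C4 is the stereocentre of the molecule: it bears one hydrogen, ring oxygen O7, C8 and an aryl group. That aryl group is a benzene ring joined to C4 through one of its carbons, with a methoxy group on the neighbouring ring carbon, ortho to C4. Neither the benzene ring nor the methoxy group holds a bond that changes. The step ends with two molecules: a styrene that has the aryl group on C4 and a terminal methylene at C8, and carbon dioxide, in which C6 bears O7 and the former carbonyl oxygen. Counted from the reactant at its lowest located minimum: electronic energies, gas phase, geometries from B3LYP-D3(BJ)/def2-SVP throughout. -3.9 kcal/mol: by so much this step's barrier moves from B3LYP-D3(BJ)/def2-SVP, 31.1 kcal/mol, to B3LYP-D3(BJ)/def2-TZVP, 27.2 kcal/mol. Its class, 166 steps computed alike, has a median of -3.1 kcal/mol for that change, with eight of ten from -3.9 kcal/mol to -2.3 kcal/mol: this step lies at the lower edge of that span. What to allow for on a next step of this class computed alike: 0.8 kcal/mol around the barrier at B3LYP-D3(BJ)/def2-SVP with the class's median added, as in eight of ten or more of these steps. For this step the sum is 28.0 kcal/mol and the barrier at B3LYP-D3(BJ)/def2-TZVP 27.2 kcal/mol: 0.8 kcal/mol apart, within the allowance. With the geometries unchanged, a better level, ωB97M-V/def2-TZVP, gives this step a barrier of 38.3 kcal/mol.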